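The bonds to be made and broken are read off the labels of `Fc1c(F)c(F)c([C:1]([CH:3]=[C:2]=[O:4])=[O:8])c(F)c1F.C[CH:7]=[O:10]>>C[C@@H:7]1[O:8][C:1](c2c(F)c(F)c(F)c(F)c2F)=[CH:3][C:2](=[O:4])[O:10]1`. The step drawn here, read from left to right, is a [4+2] cycloaddition of an alpha-oxoketene with a carbonyl compound to a 1,3-dioxin-4-one. Two molecules stand on the left. The ketene `[O:4]=[C:2]=[CH:3][C:1](=[O:8])c1c(F)c(F)c(F)c(F)c1F` has its cumulated carbon chain at C3 and C2, with O4 on C2, and C3 is joined to the ketone carbon C1, which carries O8 and a pentafluorophenyl ring. Its partner, acetaldehyde `C[CH:7]=[O:10]`, has its carbonyl group at C7 and O10, with a methyl group and a hydrogen on C7. One molecule stands on the right, `C[C@H:7]1[O:10][C:2](=[O:4])[CH:3]=[C:1](c2c(F)c(F)c(F)c(F)c2F)[O:8]1`, with a six-membered ring that holds two oxygen atoms. Two new bonds join the partners: O8-C7 forms, from the ketone oxygen of the ketene to the aldehyde carbon, and C2-O10 forms, from the ketene carbon to the aldehyde oxygen. No link between two atoms is lost outright; the drawing takes away double bonds. O8-C1 drops to a single bond, C7-O10 drops to a single bond, and C3-C2 drops to a single bond. C1-C3 rises to a double bond, between the carbon that bears the pentafluorophenyl ring and the carbon that bears a hydrogen. With its new bond to O10, C2 is the carbon of a cyclic ester group. C7 now carries four different groups, and the product is drawn with one configuration at that carbon. The class is one in which two molecules become one; geometries, harmonic frequencies and energies are all computed at B3LYP-D3(BJ)/def2-SVP in the gas phase; for both reaction energies the reactant side's energy is taken off the product side's: a difference between the separate, relaxed molecules of the two sides; 298.15 K, every species an ideal gas at 1 atm. This step has an electronic reaction energy of -33.6 kcal/mol; in free energy it stands at -14.1 kcal/mol: a correction of +19.5 kcal/mol. Two molecules end as one, so free motion has turned into vibration: the entropy term alone comes to +15.4 kcal/mol; the remaining +4.1 kcal/mol of the correction comes from zero-point energy and thermal enthalpy. Leaving the class aside and counting all 22,021 computed steps in which two molecules become one, none larger than 28 non-hydrogen atoms, the median correction is +18.1 kcal/mol, four in five from +16.1 kcal/mol to +19.7 kcal/mol; for a step whose class is not counted, that gives: electronic reaction energy plus 18.1 kcal/mol, margin 2.0 kcal/mol. That margin comes from the classes counted, most of them cycloadditions, and does not hold for every class: many steps that join two molecules add only about 15 kcal/mol. In this one class 473 steps are counted: median correction +19.7 kcal/mol, four fifths of them between +18.8 kcal/mol and +20.5 kcal/mol; this step lies inside that range. On a further step of the class the estimate of the reaction energy in free energy is its electronic reaction energy plus 19.7 kcal/mol, give or take 0.9 kcal/mol (how far that range reaches from its median); such a margin covers the correction alone and says nothing of how accurate either reaction energy is. Here the rule by the count of molecules yields -15.5 kcal/mol and the calculation -14.1 kcal/mol: a gap of 1.4 kcal/mol, inside that rule's margin of 2.0 kcal/mol. The class's rule yields -33.6 kcal/mol plus 19.7 kcal/mol, that is -13.9 kcal/mol, and leaves 0.2 kcal/mol to the computed -14.1 kcal/mol: inside the class's margin of 0.9 kcal/mol; here the class's rule comes nearer.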